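Start with the left side, `F[C@@H:8]1[CH:2]=[CH:7][O:5]1`: C8 carries fluorine and one hydrogen, and it is a stereocentre as drawn. The right side is `F/[CH:8]=[CH:2]/[CH:7]=[O:5]`. The step drawn here, read from left to right, is a four-electron ring opening of a 2H-oxete. The reactant is a ring of four atoms, O5, C8, C2 and C7, with a double bond drawn between C2 and C7 and with O5 bonded to both C7 and C8. The product is an open chain: an aldehyde with C7 as its carbonyl carbon, and fluorine on the alkene carbon C8 at the other end, drawn trans to C7. O5-C8 breaks. O5-C7 rises to a double bond and becomes the carbonyl of the aldehyde. C2-C8 rises to a double bond, and C7-C2 drops to a single bond. The barriers told here are electronic energies, all at B3LYP-D3(BJ)/def2-SVP; the structures are the gas-phase ones throughout, and a solvent model is laid on them in single-point calculations; as its zero a barrier has the reactant at its lowest located minimum. In the gas phase this step's barrier is 18.5 kcal/mol; in a conductor-like polarizable continuum model of toluene it is 18.4 kcal/mol: the change of medium shifts the barrier by -0.1 kcal/mol. With 318 steps of this class counted, a median shift of -0.9 kcal/mol is found, and a span of -1.3 kcal/mol to -0.4 kcal/mol for eight of ten; this step belongs to those counted and lies above that span. If a further step of this class is in question, take 0.9 kcal/mol off the value in the gas phase, and the result estimates that step's barrier in the conductor-like model of toluene; that estimate has a margin of 0.5 kcal/mol, the farthest that the span runs from its median; the margin speaks of the shift alone and leaves open whether the continuum model is right; more than half of the median shift is margin here (0.5 kcal/mol of 0.9 kcal/mol): the direction carries to a further step, the size much less so. Worked through for this step, 18.5 kcal/mol less 0.9 kcal/mol equals 17.6 kcal/mol; the barrier computed in the conductor-like model of toluene is 18.4 kcal/mol; the two lie 0.8 kcal/mol apart, outside the margin; with nothing taken off the gap would be 0.1 kcal/mol: on this step the rule does worse than leaving the barrier as it is.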